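Which bonds have to be made and broken in `C[N+:9](C)(C)[N-:2][C:6](=[O:5])[c:1]1cccc(C#N)c1>>C[N:9](C)C.N#Cc1ccc[c:1]([N:2]=[C:6]=[O:5])c1`?

Start with the three drawn changes: C1-N2 forms, C1-C6 breaks and N2-N9 breaks. The step drawn here, read from left to right, is a Curtius-type rearrangement of an N-acyl aminimide, the carbon group passing from the acyl carbon to nitrogen as the tertiary amine leaves.

Take the left side of the arrow next, atom by atom. It holds a single neutral molecule that carries two formal charges. N9 bears the positive charge and has four neighbours: three methyl groups and N2. N2 bears the negative charge, carries no hydrogen and has two neighbours, N9 and C6. C6 is the carbon of a carbonyl group, with a double bond to O5 and single bonds to N2 and to the ring carbon C1. That ring is a benzene ring, and its cyano group stands meta to C1.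

Now cross the arrow. The right side holds two separate neutral molecules, and neither carries a formal charge. One is trimethylamine, in which N9 has three neighbours, all of them methyl groups. The other is meta-cyanophenyl isocyanate. Its N2 again has two neighbours, now C1 and C6, and C6-N2 rises to a double bond. C6 has two neighbours on this side, N2 and O5, with a double bond to each. C1 has two ring carbons as neighbours on both sides of the arrow; its third neighbour is C6 on the left and N2 on the right.

Both levels are run on one set of geometries, from B3LYP-D3(BJ)/def2-SVP; the comparison is of electronic energies in the gas phase; a reaction energy is the difference between the separate, relaxed molecules of the two sides. The reaction energy of this step is -15.6 kcal/mol at B3LYP-D3(BJ)/def2-SVP, -12.4 kcal/mol at ωB97M-V/def2-TZVP, a shift of +3.2 kcal/mol. For this class (33 counted steps), the median shift is +3.1 kcal/mol and eight of ten fall between +2.3 kcal/mol and +3.3 kcal/mol; this step is among those counted and lies inside that span. For a further step in this class, the estimate of the reaction energy at ωB97M-V/def2-TZVP is the value at B3LYP-D3(BJ)/def2-SVP plus 3.1 kcal/mol, with a margin of 0.8 kcal/mol, as far as that span reaches from the median; that margin is on the change of level alone. Applied to this step, the rule turns -15.6 kcal/mol into -12.5 kcal/mol (plus 3.1 kcal/mol), against -12.4 kcal/mol at ωB97M-V/def2-TZVP; the difference, 0.1 kcal/mol, is inside the margin; without the median shift the two values lie 3.2 kcal/mol apart.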